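`C1CC1[N+:5](=[CH2:1])[O-:8].C[C:4]([N+](=O)[O-])=[CH2:6]`

Two new bonds have to be made here: C1-C4 forms and O8-C6 forms. Nothing is broken outright. The partners are `C1CC1[N+:5](=[CH2:1])[O-:8]`, where the methylene carbon C1 is double-bonded to N5 and N5 carries the negatively charged O8 and a cyclopropyl group, and `C[C:4]([N+](=O)[O-])=[CH2:6]`, where C4 bears a methyl and a nitro group and C6 is the plain methylene end of the alkene. In the drawn product `C[C@@:4]1([N+](=O)[O-])[CH2:1][N:5](C2CC2)[O:8][CH2:6]1` C1-N5 drops to a single bond, and C4-C6 drops to a single bond too. C4 ends up as a carbon with four different neighbours, holding methyl, nitro, C1 and C6.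

At the saddle point the reacting atoms C1, N5, O8, C6 and C4 form a ring of five atoms, and the approach is the exo one.

How high is the climb to that saddle point, and how does the number depend on the level chosen for the energy? The saddle point and the minima on both sides were optimised once; every other level is an energy evaluation on those same geometries. For all that comes next, the level is B3LYP-D3(BJ)/def2-SVP in the gas phase and the energies are given in electronic energy, unless something else is named; a barrier is counted from the separated molecules.

The shifts open the account, starting with the close relatives of the geometry's own level. Set against B3LYP-D3(BJ)/def2-SVP, B3LYP/6-31G(d)//B3LYP-D3(BJ)/def2-SVP raises the barrier, counted from the separated molecules, by 8.0 kcal/mol, both in electronic energy in the gas phase. With the same basis set as that one but the geometry's own method, set against B3LYP-D3(BJ)/def2-SVP, B3LYP-D3(BJ)/6-31G(d)//B3LYP-D3(BJ)/def2-SVP moves the barrier, counted from the separated molecules, by 0.4 kcal/mol, which counts as about the same, both in electronic energy in the gas phase. Next in line, set against B3LYP-D3(BJ)/def2-SVP, PBE0-D3(BJ)/def2-SVP//B3LYP-D3(BJ)/def2-SVP lowers the barrier, counted from the separated molecules, by 1.8 kcal/mol, both in electronic energy in the gas phase. Two levels remain. Set against B3LYP-D3(BJ)/def2-SVP, ωB97X-D/6-311+G(d,p)//B3LYP-D3(BJ)/def2-SVP raises the barrier, counted from the separated molecules, by 4.8 kcal/mol, both in electronic energy in the gas phase. Finally, set against B3LYP-D3(BJ)/def2-SVP, ωB97X-D/def2-TZVP//B3LYP-D3(BJ)/def2-SVP raises the barrier, counted from the separated molecules, by 6.9 kcal/mol, both in electronic energy in the gas phase.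

What, then, are the barriers themselves that a chemist reads in a paper on this cycloaddition? In the calculation, on the geometries optimised at B3LYP-D3(BJ)/def2-SVP, the saddle point's and those of the minima on both sides, the barrier in electronic energy above the separated molecules in the gas phase comes to 4.0 kcal/mol at B3LYP-D3(BJ)/def2-SVP, 12.0 kcal/mol at B3LYP/6-31G(d), 3.6 kcal/mol at B3LYP-D3(BJ)/6-31G(d), 2.2 kcal/mol at PBE0-D3(BJ)/def2-SVP, 8.8 kcal/mol at ωB97X-D/6-311+G(d,p) and 10.9 kcal/mol at ωB97X-D/def2-TZVP.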